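Take the step as drawn: `COC[C:4]([C:6](C)=[CH2:7])=[N+:1]=[N-:2]>>COC[C:4]1=[C:6](C)[CH2:7][N:2]=[N:1]1`. The step drawn here, read from left to right, is a 1,5-electrocyclisation of a vinyldiazo compound to a 3H-pyrazole. What sits on the reacting atoms? C4 carries the methoxymethyl group and is bonded to the diazo unit: N1 with its formal plus charge, then N2, the outer nitrogen, with its formal minus charge. Next to C4 stands C6, which bears a methyl group and is double-bonded to C7, a methylene end with two hydrogens. Which bond is new? C7-N2 forms, joining the two ends of the chain. And the bonds in between? C7-C6 and C4-N1 each drop to a single bond, and C6-C4 rises to a double bond. What you have in the product is a neutral ring of five atoms: C4, C6, C7, N2 and N1. The level is B3LYP-D3(BJ)/def2-SVP throughout, and the kind of energy is electronic; every structure stays as optimised in the gas phase; a solvent model changes the energy alone; barriers are heights above the reactant at its lowest located minimum. In a conductor-like polarizable continuum model of acetonitrile this step's barrier is 25.5 kcal/mol; in the SMD (solvation model based on density) continuum model of acetonitrile it is 25.0 kcal/mol: a change of -0.5 kcal/mol. In the class as counted, 97 steps, a median shift of -0.6 kcal/mol is found, and a span of -0.7 kcal/mol to -0.3 kcal/mol for eight of ten; this step is one of the counted; it lies within that span. For a further step that belongs to this class, the class's rule gives that step's barrier in the SMD model of acetonitrile as the one in the conductor-like model of acetonitrile less 0.6 kcal/mol, the margin being 0.3 kcal/mol, the span's greatest distance from the median; the margin is on the shift alone, not on how true either model is. Carried out on this step, the rule gives 25.5 kcal/mol less 0.6 kcal/mol, that is 24.9 kcal/mol; the barrier computed in the SMD model of acetonitrile is 25.0 kcal/mol, a distance of 0.1 kcal/mol, inside the margin; had nothing been taken off, 0.5 kcal/mol would lie between the two.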